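`C=[CH:9]C.N[N:8](O)[CH:2]=O`

Both members pair propene, `C=[CH:9]C`, with a formyl compound in which the formyl carbon C2 is bonded to the nitrogen N8. In propene, C9 is the inner alkene carbon; it bears a methyl group and the hydrogen H9. N8 bears a hydroxyl group in both members. The position that varies is the remaining group on N8: an amino group in `N[N:8](O)[CH:2]=O`, a hydrogen in `O=[CH:2][NH:8]O`. The change therefore sits directly on a reacting atom, the one that gives up C2 and takes on H9. Written out for the amino member, the reaction is `C=[CH:9]C.N[N:8](O)[CH:2]=O>>C=[C:9](C)[CH:2]=O.N[NH:8]O`. Between reactants and products C9-C2 forms and H9-N8 forms, while C9-H9 breaks and N8-C2 breaks. The four reacting atoms make up a ring of four atoms at the transition state. The products are `C=C(C)C=O` in both members, with `NNO` from the amino member and `NO` from the hydrogen member.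

From the structures alone, the forecaster reasoned that the lone pair on N8 of the hydrogen member would be shared with the formyl carbonyl group, so that N8-C2 would have partial double-bond character to give up. It reasoned that in the amino member the two neighbouring atoms with lone pairs would repel each other and would hamper that sharing. N8-C2 was thus expected to be weaker in the amino member, and N8 was expected to be more basic and readier to accept H9. The forecaster thought that the same repulsion would also destabilise the amino reactant. It therefore expected the amino member to have the lower barrier.

On the convention of the energies: barriers are counted from the separate reactants, each as the data set optimised it on its own; unless something else is named they are given in electronic energy, in the gas phase, at B3LYP-D3/TZVP. The energies are the RGD1 data set's own, at B3LYP-D3/TZVP; the set assigned each saddle point to its reaction with a trained classifier and reports no path followed from any of them at a DFT level; bond orders and charges are ours, at B3LYP-D3(BJ)/def2-SVP on the data set's geometries. The blind forecast that the amino member would have the lower barrier holds: the barrier in electronic energy at B3LYP-D3/TZVP in the gas phase (above the separate reactants, each as the data set optimised it on its own) for the hydrogen member, 66.2 kcal/mol, is higher than that for the amino member, 60.0 kcal/mol. Set side by side, the barrier in electronic energy at B3LYP-D3/TZVP in the gas phase (above the separate reactants, each as the data set optimised it on its own) of the amino member lies 6.2 kcal/mol below that of the hydrogen member. As to the size of that gap, the blind forecast of 2.5 kcal/mol for the gap by which the amino member would lie below the other, both barriers taken in electronic energy at B3LYP-D3/TZVP in the gas phase (above the separate reactants, each as the data set optimised it on its own), came out 3.7 kcal/mol too small.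

Next come the two transition states, for which charges are IAO charges and bond orders are Wiberg bond orders in the IAO basis, at B3LYP-D3(BJ)/def2-SVP on the data set's geometries. The varied group stands on N8. The bond to ask about next is N8-C2, set against the other breaking bond. C9-H9 is further along than N8-C2 at the transition state of the amino member, and at the transition state of the hydrogen member, N8-C2 is less advanced than C9-H9. For the two forming bonds, at the transition state of the amino member, C9-C2 and H9-N8 are about equally far along, and C9-C2 and H9-N8 are about equally far along at the transition state of the hydrogen member. In position, the transition state is central in both members. In geometry and in most charges, the two members are about the same in the C9-C2 distance, the H9-N8 distance, the C9-H9 distance, the N8-C2 distance, the charge on C9, the charge on H9 and the charge on C2, all at the transition state. The atom that carries the varied group stands apart: the charge on N8 at the transition state of the amino member, 0.03 e, is more positive than that at the transition state of the hydrogen member, -0.19 e. For the product side, the reaction energy in electronic energy at B3LYP-D3/TZVP in the gas phase (between the molecules of the two sides, each as the data set optimised it on its own) for the hydrogen member, 5.7 kcal/mol, and that for the amino member, 6.7 kcal/mol, are about the same.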